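`C/[C:2](=[CH:4]/[CH:1]=[N:9]/C1CC1)[O:7][SiH:3](C)C`

N9-Si3 and O7-Si3 are the two bonds at stake in `C/[C:2](=[CH:4]/[CH:1]=[N:9]/C1CC1)[O:7][SiH:3](C)C>>C[C:2](/[CH:4]=[CH:1]\[N:9](C1CC1)[SiH:3](C)C)=[O:7]`. As drawn, from left to right, this step is a 1,5-shift of a silyl group from oxygen to nitrogen. The reactant is an open-chain silyl enol ether that is also an imine, and neither side of the reaction carries a formal charge. Its dimethylsilyl group, with one hydrogen on silicon beside the two methyl groups, is attached at O7, one end of the five-atom chain O7, C2, C4, C1, N9. C2 carries a methyl group, and N9, the other end of the chain, carries a cyclopropyl group. As drawn, C4-C2 and N9-C1 are the double bonds of this chain, O7 stands on the same side of C4-C2 as C1, and C4 and the cyclopropyl group stand on opposite sides of N9-C1. The product is an open-chain enaminone: C2 is now a ketone carbon, and N9 is an amine nitrogen bearing both the cyclopropyl group and the dimethylsilyl group. On the product side N9-Si3 is the new bond, and O7-Si3 is gone. Along the chain, C2-O7 rises to a double bond, C4-C2 drops to a single bond, C1-C4 rises to a double bond, and N9-C1 drops to a single bond. The new double bond between C1 and C4 is drawn with C2 and N9 on the same side. Throughout this class one molecule becomes another; energies, geometries and harmonic frequencies alike come from B3LYP-D3(BJ)/def2-SVP, gas phase; both reaction energies are differences between the reactant and the product, each at its lowest located minimum, product side less reactant side. The electronic reaction energy of this step, 0.0 kcal/mol, becomes 0.6 kcal/mol with zero-point energy: the correction amounts to +0.6 kcal/mol. Every vibration keeps some energy even at absolute zero, its zero-point energy; the number of molecules stays the same, so no free motion is traded for vibration: the correction comes from vibrations that have grown stiffer or softer. For the 14,077 computed steps of whatever class in which one molecule becomes another, the largest with 26 non-hydrogen atoms, the median of the corrections is 0.0 kcal/mol and four in five fall between -0.9 kcal/mol and +1.8 kcal/mol; so a step of no known class is estimated by its electronic reaction energy unchanged, with 1.8 kcal/mol as the margin. Set apart as this class, 66 counted steps show a median correction of +0.7 kcal/mol, with +0.3 kcal/mol to +1.0 kcal/mol for four in five; this step's own correction lies inside that range. The class's rule gives a further step's reaction energy with zero-point energy as its electronic reaction energy plus 0.7 kcal/mol, give or take 0.4 kcal/mol (how far that range reaches from its median); such a margin covers the correction alone and says nothing of how accurate either reaction energy is. On this step the coarser rule adds nothing: 0.0 kcal/mol against 0.6 kcal/mol computed, 0.6 kcal/mol apart, inside the coarser rule's margin of 1.8 kcal/mol. By the class's median, 0.0 kcal/mol plus 0.7 kcal/mol, the estimate for this step is 0.7 kcal/mol: a gap of 0.1 kcal/mol to the computed 0.6 kcal/mol, inside the class's margin of 0.4 kcal/mol; on this step the class's rule is the closer of the two.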